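Here are the bonds that have to be broken and made in `COC(=O)[C:5]1=[CH:2][C@H:8]2C[C@@](C)(SC)[C@@H:7]1[O:9][C:6]2=O>>COC(=O)[C:5]1=[CH:7][C@](C)(SC)C[CH:8]=[CH:2]1.O=[C:6]=[O:9]`. C8-C6 and C7-O9 break. C7-O9 ties the ring oxygen to C7, and C8-C6 ties the carbonyl carbon to C8. O9-C6 rises to a double bond, C8-C2 rises to a double bond and C5-C7 rises to a double bond, while C2-C5 drops to a single bond.

Now read the reactant with me. It holds a six-membered carbon ring. Going round it you meet C5, C2, C8, a methylene carbon, a quaternary carbon and C7. The quaternary carbon carries a methyl group and a methylthio group. C5 carries the methyl ester group and is joined by its double bond to C2. Across the ring, C7 and C8 are bridged by two atoms, O9 and C6, and C6 also carries the carbonyl oxygen. Take the bridge away and you have carbon dioxide, built from C6, O9 and that carbonyl oxygen, and the carbon ring with the double bonds C5-C7 and C8-C2.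

As drawn, from left to right, this step is a retro-Diels-Alder loss of carbon dioxide from the bicyclic adduct of a 2-pyrone and an alkene.

Now you can walk the path. For that walk, energies are given in electronic energy at B3LYP-D3(BJ)/def2-SVP in the gas phase, unless something else is named, and a barrier is counted from the minimum at the reactant end of the path. For the bonds, the bond orders are of Wiberg's kind, in the IAO basis.

Put your eye on C8-C6 and C7-O9, the two bonds that go. In the calculation, at 4% of the stretch of the path in which the bonds change the electronic energy at B3LYP-D3(BJ)/def2-SVP in the gas phase is 9.7 kcal/mol above the minimum at the reactant end of the path, with C8-C6 at 1.54 Å (bond order 0.91), C7-O9 at 1.63 Å (0.80).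

How high must the path climb for C7-O9 and C8-C6 to give way? The calculation gives a barrier of 27.9 kcal/mol in electronic energy above the minimum at the reactant end of the path at B3LYP-D3(BJ)/def2-SVP in the gas phase. Beside it stands a barrier of 34.7 kcal/mol in electronic energy above the minimum at the reactant end of the path at ωB97M-V/def2-TZVP//B3LYP-D3(BJ)/def2-SVP in the gas phase.

Where on the way does the transition state lie, with C7-O9 and C8-C6 both in play? The transition state comes at 50% of the stretch of the path in which the bonds change. What do C8-C6 and C7-O9 look like at that point? At 50% of the stretch of the path in which the bonds change the electronic energy at B3LYP-D3(BJ)/def2-SVP in the gas phase is 27.9 kcal/mol above the minimum at the reactant end of the path, with C8-C6 at 1.77 Å (bond order 0.61), C7-O9 at 2.19 Å (0.26). How is that position graded when you go by the bonds themselves? Judged by how far the bond changes have come at the transition state, 53% on average (under 40% early, over 60% late), the transition state is central; the per cent of the stretch says where it lies on the way, which is another measure. And which of the two has moved further there? At the transition state, C7-O9 is further along than C8-C6.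

Do C7-O9 and C8-C6 change together, or one after the other? Along the path C7-O9 changes before C8-C6. Put a number on each bond: C7-O9 reaches half of its change at 37% of the stretch of the path in which the bonds change, and C8-C6 reaches half of its change at 60% of that stretch. For the change as a whole, along the path the bonds change in one stage.

Turn again to C8-C6 and C7-O9, now beyond the transition state. The computed path has it that at 75% of the stretch of the path in which the bonds change the electronic energy at B3LYP-D3(BJ)/def2-SVP in the gas phase is 20.4 kcal/mol above the minimum at the reactant end of the path, with C8-C6 at 2.08 Å (bond order 0.25), C7-O9 at 2.35 Å (0.07). At 75% of that stretch the path is not yet at its end: the energy there lies 33.1 kcal/mol above the minimum at the product end of the path. For the step as drawn, the calculation has a reaction energy of -12.7 kcal/mol in electronic energy between the minima at the two ends of the path at B3LYP-D3(BJ)/def2-SVP in the gas phase.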